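The bonds to make and break come first, and I read them off the reaction as drawn: `O=c1o[cH:3][cH:7][c:4](-c2ccccc2)[cH:2]1.FC(F)(F)[C:1]#[CH:5]>>O=C1O[C@H:3]2[CH:7]=[C:4](c3ccccc3)[C@@H:2]1[CH:5]=[C:1]2C(F)(F)F`. C2-C5 forms. C3-C1 forms. Nothing breaks as drawn.

Now the atoms, one partner at a time. In `O=c1[cH:2][c:4](-c2ccccc2)[cH:7][cH:3]o1` the ring has six atoms. C3 is bonded to the ring oxygen. C2 is bonded to the carbonyl carbon and to C4. C4 carries the phenyl group, and C7 joins C4 to C3. In `[CH:5]#[C:1]C(F)(F)F` C1 carries the trifluoromethyl group and C5 carries a hydrogen. So C5 goes to C2, the carbon next to the carbonyl, and C1 goes to C3, the carbon next to the ring oxygen.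

As drawn, from left to right, this step is a Diels-Alder reaction of a 2-pyrone with an alkyne.

The bonds that stay change as well. C4-C7 rises to a double bond. C2-C4 drops to a single bond. C7-C3 drops to a single bond. C5-C1 goes from a triple to a double bond. In `O=C1O[C@H:3]2[CH:7]=[C:4](c3ccccc3)[C@@H:2]1[CH:5]=[C:1]2C(F)(F)F` the carbonyl carbon and the ring oxygen form a bridge from C2 to C3. The phenyl group stays on C4 and the trifluoromethyl group stays on C1. Those are the changes I track along the path.

For the energies, energies are given in electronic energy at B3LYP-D3(BJ)/def2-SVP in the gas phase, unless something else is named, and a barrier is counted from the complex of the two partners. For the bonds, the bond orders are of Wiberg's kind, in the IAO basis.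

Where does the transition state lie? The transition state comes at 41% of the stretch of the path in which the bonds change. Now I look at C2-C5 and C3-C1 there: at 41% of the stretch of the path in which the bonds change the electronic energy at B3LYP-D3(BJ)/def2-SVP in the gas phase is 22.4 kcal/mol above the complex of the two partners, with C2-C5 at 2.22 Å (bond order 0.33), C3-C1 at 2.26 Å (0.29).

How high is the climb to it? The calculation gives a barrier in electronic energy above the complex of the two partners at B3LYP-D3(BJ)/def2-SVP in the gas phase that comes to 22.4 kcal/mol. Right beside it stands a barrier in electronic energy above the complex of the two partners at ωB97M-V/def2-TZVP//B3LYP-D3(BJ)/def2-SVP in the gas phase that comes to 25.1 kcal/mol.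

How far have the two forming bonds come at the transition state? The two forming bonds have made 32% of their change in bond order at the transition state, on average: by that measure (under 40% early, over 60% late) it is early; where it lies on the way, in per cent of the stretch, is another measure.

Do C2-C5 and C3-C1 change together or one after the other? Along the path C2-C5 and C3-C1 change together.

I stay with C2-C5 and C3-C1 and then go past the saddle point: at 99% of the stretch of the path in which the bonds change the electronic energy at B3LYP-D3(BJ)/def2-SVP in the gas phase is 23.2 kcal/mol below the complex of the two partners, with C2-C5 at 1.61 Å (bond order 0.94), C3-C1 at 1.61 Å (0.92). At 99% of that stretch the path is not yet at its end: the energy there lies 13.7 kcal/mol above the minimum at the product end of the path. For the whole step I note a reaction energy in electronic energy between the minima at the two ends of the path at B3LYP-D3(BJ)/def2-SVP in the gas phase that comes to -36.9 kcal/mol.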